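`FC(F)[C:6](CCCC/[CH:7]=[CH:4]/[CH:9]=[CH2:5])=[CH2:8]`

A: Start with what sits on the reacting carbons. C6 carries a difluoromethyl group and a chain of four methylene groups, and its double bond goes to the methylene end C8. That chain ends at C7, which opens the conjugated run C7, C4, C9, C5, and C5 is a methylene end too.

B: Write the step out.

A: Here it is: `FC(F)[C:6](CCCC/[CH:7]=[CH:4]/[CH:9]=[CH2:5])=[CH2:8]>>FC(F)[C@@:6]12CCCC[C@H:7]1[CH:4]=[CH:9][CH2:5][CH2:8]2`.

B: And its class?

A: The step drawn here, read from left to right, is an intramolecular Diels-Alder reaction.

B: Which bonds must change?

A: Two bonds form, C5-C8 and C7-C6. C4-C9 rises to a double bond, C5-C9 drops to a single bond, C4-C7 drops to a single bond and C8-C6 drops to a single bond. The drawn product holds two fused six-membered rings.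

B: What would one expect from the structures alone?

A: A blind forecaster reasoned that neither partner would be strongly activated. It thought the difluoromethyl group would lower the barrier a little, since it would withdraw electrons only through its carbon-fluorine bonds. The forecaster expected C6 to be harder to reach as a quaternary centre in the making. It expected a barrier typical of unactivated intramolecular cycloadditions.

B: And the two new bonds?

A: The forecaster reasoned that C5-C8 would change ahead of C7-C6, since C5 and C8 would be two open methylene ends while C6 would become quaternary.

B: The shape of the path, and the place of its summit?

A: The forecaster argued that the fluorinated group would be too weak to force a detour, so it expected one stage through a single transition state. The forecaster expected a central transition state for a cycloaddition between thermoneutral and exothermic.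

B: Now the calculation. On what footing?

A: Unless something else is named, an energy here is an electronic energy at B3LYP-D3(BJ)/def2-SVP in the gas phase, and a barrier is counted from the minimum at the reactant end of the path. The bond orders are of Wiberg's kind, in the IAO basis.

B: Where do C5-C8 and C7-C6 stand at a point on the climb?

A: In the calculation, at 24% of the stretch of the path in which the bonds change the electronic energy at B3LYP-D3(BJ)/def2-SVP in the gas phase is 14.2 kcal/mol above the minimum at the reactant end of the path, with C5-C8 at 2.46 Å (bond order 0.14), C7-C6 at 2.56 Å (0.11).

B: Where does the transition state lie?

A: The transition state comes at 46% of the stretch of the path in which the bonds change. On its place, the blind forecast that the transition state would be central does not hold: judged by how far the bond changes have come, the transition state is early.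

B: How high is it?

A: The calculation finds a barrier in electronic energy above the minimum at the reactant end of the path at B3LYP-D3(BJ)/def2-SVP in the gas phase that comes to 18.4 kcal/mol. Beside it stands a barrier in electronic energy above the minimum at the reactant end of the path at ωB97M-V/def2-TZVP//B3LYP-D3(BJ)/def2-SVP in the gas phase that comes to 23.4 kcal/mol. The blind forecast of 28.0 kcal/mol for the barrier in electronic energy above the minimum at the reactant end of the path at B3LYP-D3(BJ)/def2-SVP in the gas phase came out 9.6 kcal/mol too high. As for the sequence of C5-C8 and C7-C6, the blind forecast that C5-C8 would change before C7-C6 along the path has the numbers leaning in its favour: they put C5-C8 ahead, though not by enough on every measure for a firm call.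

B: In how many stages do the bonds change?

A: The forecast that the path would run in one stage holds: along the path the bonds change in one stage.

B: And C5-C8 and C7-C6 past the transition state?

A: On the computed path, at 74% of the stretch of the path in which the bonds change the electronic energy at B3LYP-D3(BJ)/def2-SVP in the gas phase is 3.9 kcal/mol above the minimum at the reactant end of the path, with C5-C8 at 1.84 Å (bond order 0.83), C7-C6 at 2.08 Å (0.68). The point at 74% of that stretch is not the path's end: its energy stands 38.5 kcal/mol above the minimum at the product end of the path. The step has a -34.6 kcal/mol reaction energy in electronic energy between the minima at the two ends of the path at B3LYP-D3(BJ)/def2-SVP in the gas phase.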